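`CC[C:4]1=[CH:7][CH:1]=[CH:9]C1.N#C[C:8]#[CH:3]`

Two bonds to make, C4-C8 and C9-C3, and none to break outright, in `CC[C:4]1=[CH:7][CH:1]=[CH:9]C1.N#C[C:8]#[CH:3]>>CC[C@:4]12C[C@H:9]([CH:1]=[CH:7]1)[CH:3]=[C:8]2C#N`. The step drawn here, read from left to right, is a Diels-Alder reaction with an alkyne as the dienophile.

Left side: `CC[C:4]1=[CH:7][CH:1]=[CH:9]C1` is a five-membered carbon ring with double bonds at C4-C7 and C1-C9. The ring runs C4, C7, C1, C9 and an unlabelled methylene carbon that links C9 back to C4. C4 carries the ethyl group, and C7, C1 and C9 carry one hydrogen each. Its partner `[CH:3]#[C:8]C#N` is an alkyne: C8 carries the cyano group and C3 carries one hydrogen.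

Right side: `CC[C@:4]12[CH:7]=[CH:1][C@H:9]([CH:3]=[C:8]1C#N)C2` is one bicyclic molecule with seven ring carbons. A six-membered ring runs C4, C8, C3, C9, C1, C7, and the methylene carbon bridges C4 and C9.

The new bond C4-C8 joins the ethyl-bearing carbon to the cyano-bearing carbon. The new bond C9-C3 joins two carbons that carry one hydrogen each. C4-C7 drops to a single bond, C1-C9 drops to a single bond, and C7-C1 rises to a double bond. C8-C3, a triple bond on the left, is a double bond on the right.

The comparison is of electronic energies in the gas phase; only the level of the energy changes: the geometries are those of B3LYP-D3(BJ)/def2-SVP; a reaction energy is the difference between the separate, relaxed molecules of the two sides. The reaction energy of this step is -36.6 kcal/mol at M06-2X/def2-TZVP, -40.9 kcal/mol at ωB97M-V/def2-TZVP; that is a shift of -4.3 kcal/mol. Over 121 counted steps of this class, the shift has a median of -4.1 kcal/mol, eight of ten from -5.1 kcal/mol to -3.3 kcal/mol; this step is among those counted and lies inside that span. Given a further step of the class, take 4.1 kcal/mol off the value at M06-2X/def2-TZVP, and the result estimates its reaction energy at ωB97M-V/def2-TZVP; the margin is 1.0 kcal/mol, that span's farthest reach from its median; the margin is on the shift between the two levels alone, not on how accurate either level is. Applied to this step, the rule turns -36.6 kcal/mol into -40.7 kcal/mol (less 4.1 kcal/mol), where ωB97M-V/def2-TZVP gives -40.9 kcal/mol; the difference, 0.2 kcal/mol, is inside the margin.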